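Student: In `C[N-:7][N+:4]#[C:9]c1ccc(F)cc1.FC(F)(F)OC[C:8]#[CH:1]>>C[n:7]1[n:4][c:9](-c2ccc(F)cc2)[c:8](COC(F)(F)F)[cH:1]1`, which bonds have to be made, which have to be broken, and what is each molecule on the two sides?

Tutor: Two bonds have to be made, C9-C8 and N7-C1. As drawn, from left to right, this step is a 1,3-dipolar cycloaddition of a nitrile imine to an alkyne. Nothing has to be broken outright: every pair of atoms joined on the left side is still joined on the right. Two of those links are drawn differently on the two sides. C9-N4 is a triple bond on the left and a bond of the new ring on the right, and the same description applies to C8-C1.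

Take the molecules one at a time. The first is `C[N-:7][N+:4]#[C:9]c1ccc(F)cc1`, whose reacting part is the chain N7, N4, C9. N7 carries the formal negative charge and a methyl group. N4 carries the formal positive charge and has only N7 and C9 as neighbours. C9 carries a benzene ring with a fluorine at the para position. The second molecule is `[CH:1]#[C:8]COC(F)(F)F`. Its terminal carbon, C1, carries one hydrogen. C8 carries a methylene group, and an oxygen links that methylene to a trifluoromethyl group.

The right side holds one molecule, `C[n:7]1[cH:1][c:8](COC(F)(F)F)[c:9](-c2ccc(F)cc2)[n:4]1`, a pyrazole with no formal charges. It is a five-membered ring of two nitrogens and three carbons. Its ring atoms run N7, N4, C9, C8, C1, and C1 closes back onto N7.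

Each reaction energy is taken between the separate, relaxed molecules of the two sides; electronic energies in the gas phase are used throughout; the geometries come from B3LYP-D3(BJ)/def2-SVP and stay the same at both levels.

This step's reaction energy reads -116.6 kcal/mol at B3LYP-D3(BJ)/def2-SVP and -107.1 kcal/mol at B3LYP-D3(BJ)/def2-TZVP, a shift of +9.5 kcal/mol.

In this class, with 384 steps counted, the median shift is +8.7 kcal/mol, with eight of ten between +7.9 kcal/mol and +10.2 kcal/mol; among those counted, this step lies inside that span.

Given a further step of the class, the class's rule gives its reaction energy at B3LYP-D3(BJ)/def2-TZVP as the one at B3LYP-D3(BJ)/def2-SVP plus 8.7 kcal/mol, give or take 1.5 kcal/mol, that span's farthest reach from its median; the margin tells how well the one level can stand in for the other in this class, not how accurate either is.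

Worked on this step, -116.6 kcal/mol plus 8.7 kcal/mol makes -107.9 kcal/mol; the calculation at B3LYP-D3(BJ)/def2-TZVP has -107.1 kcal/mol, a gap of 0.8 kcal/mol, inside the margin.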